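Notes to self on this azide and alkene pair, reading the structures before anything else. In the azide `C[Si](C)(C)[N:1]=[N+:5]=[N-:7]` the trimethylsilyl group sits on N1, N5 stands in the middle with its formal plus charge, and N7 is the bare end with its formal minus charge. In the alkene `C[C:6]([N+](=O)[O-])=[CH2:9]` the two reacting carbons look nothing alike: C9 is a bare methylene end, while C6 carries a methyl group and the nitro group.

That leaves two ways to pair the ends, and each closes a five-membered ring. The substituted carbon at terminal nitrogen path is drawn as `C[Si](C)(C)[N:1]=[N+:5]=[N-:7].C[C:6]([N+](=O)[O-])=[CH2:9]>>C[Si](C)(C)[N:1]1[N:5]=[N:7][C@:6](C)([N+](=O)[O-])[CH2:9]1`. Here N1-C9 and N7-C6 form, giving `C[C@@:6]1([N+](=O)[O-])[CH2:9][N:1]([Si](C)(C)C)[N:5]=[N:7]1`, with the silyl nitrogen joined to the ring methylene. N1-N5 and C9-C6 each drop to a single bond. The substituted carbon at substituted nitrogen path is drawn as `C[Si](C)(C)[N:1]=[N+:5]=[N-:7].C[C:6]([N+](=O)[O-])=[CH2:9]>>C[Si](C)(C)[N:1]1[N:5]=[N:7][CH2:9][C@:6]1(C)[N+](=O)[O-]`. Here N1-C6 and N7-C9 form, giving `C[C@]1([N+](=O)[O-])CN=NN1[Si](C)(C)C`, with the silyl nitrogen joined to the carbon that holds the methyl and nitro groups.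

The forecaster reasoned that the nitro group would pull electron density out of the double bond. The forecaster thought that the filled orbital of the azide and the empty orbital of the alkene would control the pairing. The forecaster assumed that the empty orbital would be concentrated on C9 at the end remote from the nitro group. The forecaster also assumed that silicon would push density onto N1 and give the filled orbital its larger lobe there. Matching the large lobes should bond N1 to C9 and N7 to C6. The forecaster argued that the other pairing would press the trimethylsilyl group against the methyl and nitro groups on C6. The forecaster expected that the substituted carbon at terminal nitrogen path would have the lower barrier.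

Unless the sentence names something else, read every energy as electronic energy at ωB97M-V/def2-TZVP on geometries from B3LYP-D3(BJ)/def2-SVP in the gas phase and every barrier as measured from the separated molecules. The blind forecast that the substituted carbon at terminal nitrogen path would have the lower barrier does not hold: the barrier in electronic energy above the separated molecules at ωB97M-V/def2-TZVP//B3LYP-D3(BJ)/def2-SVP in the gas phase on the substituted carbon at terminal nitrogen path, 18.0 kcal/mol, and that on the substituted carbon at substituted nitrogen path, 18.6 kcal/mol, are about the same.

Now the saddle points, where the reacting atoms form a ring of five atoms on each path. The bond orders are of Wiberg's kind, in the IAO basis, at B3LYP-D3(BJ)/def2-SVP.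

The optimised geometry on the silyl-nitrogen-to-methylene pairing has lengths of 1.99 Å for N1-C9 and 2.20 Å for N7-C6 at the transition state of the substituted carbon at terminal nitrogen path. How far have these two bonds come? N1-C9 stands at 46% of its change in bond order, and N7-C6 stands at 32% of its change in bond order. The transition state of the substituted carbon at terminal nitrogen path is early.

Same questions for the other pairing, whose optimised geometry has lengths of 2.13 Å for N1-C6 and 1.97 Å for N7-C9 at the transition state of the substituted carbon at substituted nitrogen path. And the progress of its two bonds? N1-C6 stands at 33% of its change in bond order, and N7-C9 stands at 47% of its change in bond order. The transition state of the substituted carbon at substituted nitrogen path is central.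

Back to the two barriers, set side by side: the barrier in electronic energy above the separated molecules at ωB97M-V/def2-TZVP//B3LYP-D3(BJ)/def2-SVP in the gas phase of the substituted carbon at substituted nitrogen path and that of the substituted carbon at terminal nitrogen path lie 0.6 kcal/mol apart, which counts as about the same. The substituted carbon at terminal nitrogen path and the substituted carbon at substituted nitrogen path lie too close to name a winner.

Then the product side of each path: the reaction energy in electronic energy between the separate, relaxed molecules of the two sides at ωB97M-V/def2-TZVP//B3LYP-D3(BJ)/def2-SVP in the gas phase on the substituted carbon at substituted nitrogen path, -27.8 kcal/mol, is lower than that on the substituted carbon at terminal nitrogen path, -24.3 kcal/mol.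

One more pair of barriers to keep in these notes: the barrier in electronic energy above the separated molecules at B3LYP-D3(BJ)/def2-SVP in the gas phase on the substituted carbon at terminal nitrogen path, 12.6 kcal/mol, is higher than that on the substituted carbon at substituted nitrogen path, 11.4 kcal/mol.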